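I look at what is drawn: `[CH2:3]=[N+:4]=[N-:6].C[C:5]#[C:9]c1ccccn1>>C[C:5]1=[C:9](c2ccccn2)[CH2:3][N:4]=[N:6]1`. C5 carries a methyl group. C9 carries the pyridine ring, joined through the ring carbon next to the ring nitrogen. C3 is a bare methylene end, and N6 is the terminal nitrogen of the diazo unit. As drawn, from left to right, this step is a 1,3-dipolar cycloaddition of a diazo compound to an alkyne. Two bonds form: C3-C9 and N6-C5. C3-N4 drops to a single bond. C9-C5 drops to a double bond. The product ring holds five atoms: C3, N4, N6, C5 and C9.

What would a forecaster make of this from the structures alone? The forecaster reasoned that the pyridyl group would pull electron density toward C9 and lower the empty orbital of the alkyne. It reasoned that the electron-rich carbon end C3 would seek that carbon, mistaking it for the alkyne's electrophilic end, which with an acceptor on C9 is the far carbon, C5. The forecaster thought that an internal alkyne would be less reactive than a terminal one. It expected the pyridyl ring to rotate partly out of conjugation as C9 bends. The forecaster judged that these effects would roughly cancel. It expected a barrier typical of such additions to activated alkynes. The forecaster reasoned that trading one alkyne pi bond and one dipole pi bond for two sigma bonds would be strongly downhill. It expected new conjugation between the ring double bond and the pyridyl ring to help. It thought the lost alkyne-pyridyl conjugation would take back a little.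

Now I need numbers. Energies are given in electronic energy at ωB97M-V/def2-TZVP//B3LYP-D3(BJ)/def2-SVP in the gas phase and a barrier is counted from the separated molecules, unless something else is named. The calculation gives a 14.7 kcal/mol barrier in electronic energy above the separated molecules at ωB97M-V/def2-TZVP//B3LYP-D3(BJ)/def2-SVP in the gas phase. The blind forecast of 18.0 kcal/mol for the barrier in electronic energy above the separated molecules at ωB97M-V/def2-TZVP//B3LYP-D3(BJ)/def2-SVP in the gas phase proved 3.3 kcal/mol too high.

From where else can I count? The two partners also form a complex, and that minimum is a second starting point. From there I get a 19.7 kcal/mol barrier in electronic energy above the complex of the two partners at ωB97M-V/def2-TZVP//B3LYP-D3(BJ)/def2-SVP in the gas phase. I note the distance between the two zeros next. Counted from the complex of the two partners the barrier in electronic energy at B3LYP-D3(BJ)/def2-SVP in the gas phase is 8.3 kcal/mol higher than counted from the separated molecules. One caution: in a basis of this size each partner borrows the other's basis functions once the two are close, which lowers the complex and the transition state by a few kcal/mol against the separated molecules (basis-set superposition).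

Next I keep the structures and change only the method. Keeping the structures of the saddle point and of the minima on both sides as B3LYP-D3(BJ)/def2-SVP gave them, the barrier in electronic energy above the separated molecules in the gas phase is 10.8 kcal/mol at B3LYP-D3(BJ)/def2-SVP, 9.4 kcal/mol at B3LYP-D3(BJ)/6-31G(d), 16.0 kcal/mol at M06-2X/def2-TZVP, 10.0 kcal/mol at PBE0-D3(BJ)/def2-SVP and 14.7 kcal/mol at ωB97M-V/def2-TZVP. I take the shifts one by one. I begin with the same functional in another basis. With B3LYP-D3(BJ)/def2-SVP as the reference, B3LYP-D3(BJ)/6-31G(d)//B3LYP-D3(BJ)/def2-SVP gives a barrier, counted from the separated molecules, that is 1.4 kcal/mol lower, in electronic energy in the gas phase. Then comes another functional in the same basis. With B3LYP-D3(BJ)/def2-SVP as the reference, PBE0-D3(BJ)/def2-SVP//B3LYP-D3(BJ)/def2-SVP moves the barrier, counted from the separated molecules, by no more than 0.8 kcal/mol, in electronic energy in the gas phase: the two values count as about the same. Then I change both functional and basis. With B3LYP-D3(BJ)/def2-SVP as the reference, M06-2X/def2-TZVP//B3LYP-D3(BJ)/def2-SVP gives a barrier, counted from the separated molecules, that is 5.2 kcal/mol higher, in electronic energy in the gas phase.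

Where does the step lead? I get a reaction energy that comes to -48.6 kcal/mol in electronic energy between the minima at the two ends of the path at B3LYP-D3(BJ)/def2-SVP in the gas phase. I then find a reaction energy that comes to -53.7 kcal/mol in electronic energy between the minima at the two ends of the path at ωB97M-V/def2-TZVP//B3LYP-D3(BJ)/def2-SVP in the gas phase. The step has a reaction energy that comes to -58.7 kcal/mol in electronic energy between the separate, relaxed molecules of the two sides at ωB97M-V/def2-TZVP//B3LYP-D3(BJ)/def2-SVP in the gas phase. The blind forecast of -40.0 kcal/mol for the reaction energy in electronic energy between the separate, relaxed molecules of the two sides at ωB97M-V/def2-TZVP//B3LYP-D3(BJ)/def2-SVP in the gas phase proved 18.7 kcal/mol too high.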